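Start with what is drawn. The reactant `CN(C)/[CH:2]=[CH:5]/[O:1][CH2:8]/[CH:7]=[CH:9]/C` is an allyl vinyl ether. C2, the outer carbon of the vinyl part, carries a dimethylamino group. C5 sits next to it and is bonded to the ether oxygen O1. On the other side of O1 comes the methylene carbon C8, then C7, then C9, and C9 carries a methyl group. The product `CN(C)[C@H:2]([C@H:9](C)[CH:7]=[CH2:8])[CH:5]=[O:1]` is an aldehyde with the amino group on the carbon beside the carbonyl carbon and a vinyl group two carbons on.

Reading the two structures against each other gives the bookkeeping. C2-C9 forms. O1-C8 breaks. C5-O1 rises to a double bond and C8-C7 rises to a double bond. C2-C5 drops to a single bond and C7-C9 drops to a single bond. The reacting atoms form a ring of six atoms at the transition state, and on the path followed here that ring is a boat.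

What would one expect from these structures alone? The forecaster reasoned that a rearrangement of this kind should pass through one cyclic transition state, so that the path would run in one stage with nothing to stop at on the way. The forecaster thought that the amino group would make C2 a strong nucleophile (a mistake, since an enamine's nitrogen makes the far carbon, here C5, nucleophilic) and could support positive charge growing at C2. It reasoned that this should let the new carbon-carbon bond change before the carbon-oxygen bond gives way. The forecaster pictured a transition state about midway between the two ends. The forecaster argued that the amino group should bring the barrier down, while the methyl group on C9 and the boat ring were expected to push it back up.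

Now the calculation, from the reactant end onward. Two conventions come in here: energies are given in electronic energy at B3LYP-D3(BJ)/def2-SVP in the gas phase, unless something else is named, and a barrier is counted from the minimum at the reactant end of the path, and the charges are IAO charges and the bond orders are of Wiberg's kind, in the IAO basis.

The place to look is the top of the hill, with an eye on the ether bond and on the gap between the two carbon ends: at 37% of the stretch of the path in which the bonds change the electronic energy at B3LYP-D3(BJ)/def2-SVP in the gas phase is 22.4 kcal/mol above the minimum at the reactant end of the path, with C2-C9 at 2.61 Å (bond order 0.19), O1-C8 at 2.14 Å (0.29). On the sequence of the two bonds, the blind forecast that C2-C9 would change before O1-C8 along the path does not hold: along the path O1-C8 changes before C2-C9. The forecast that the transition state would be central holds: judged by how far the bond changes have come, the transition state is central.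

Next, look near the product end, where the question is what remains of the contact between O1 and C8 and how close C2 and C9 have come. There, at 97% of the stretch of the path in which the bonds change the electronic energy at B3LYP-D3(BJ)/def2-SVP in the gas phase is 6.3 kcal/mol above the minimum at the reactant end of the path, with C2-C9 at 1.70 Å (bond order 0.84), O1-C8 at 2.75 Å (0.01). Regarding the number of stages, the blind forecast that the path would run in one stage holds: the path has a single stage.

That leaves the height of the hill. The path itself has a barrier in electronic energy above the minimum at the reactant end of the path at B3LYP-D3(BJ)/def2-SVP in the gas phase that comes to 22.4 kcal/mol. A single-point energy on the same geometries gives a barrier in electronic energy above the minimum at the reactant end of the path at ωB97M-V/def2-TZVP//B3LYP-D3(BJ)/def2-SVP in the gas phase that comes to 32.2 kcal/mol. For the height at the level of the geometry, the blind forecast of 27.0 kcal/mol for the barrier in electronic energy above the minimum at the reactant end of the path at B3LYP-D3(BJ)/def2-SVP in the gas phase came out 4.6 kcal/mol too high.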